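The two partners are `O=[CH:7][NH:3]O` and `N[CH:1]=[O:4]`. In the first, N3 carries a hydroxyl group and a hydrogen and is bonded to the formyl carbon C7, which bears its own carbonyl oxygen. In the second, C1 carries an amino group and a hydrogen and is doubly bonded to O4.

What must happen to reach `N[C@H:1]([O:4][CH:7]=O)[NH:3]O`? N3-C1 forms and C7-O4 forms. N3-C7 breaks. C1-O4 drops to a single bond. The atoms N3, C1, O4 and C7 make up a ring of four atoms at the transition state. In the product the formyl group sits on O4, and C1 holds the amino group, N3 and O4.

How high should the climb be? The forecaster reasoned that a ring of four reacting atoms lets the orbitals align poorly. It reasoned that cutting the amide bond at N3 would cost the conjugation of that nitrogen with the formyl group. The forecaster thought that the hydroxyl group on N3 would ease this loss somewhat, and it thought that the amino group on C1 would make C1 a poor target for N3. From this it expected a high barrier.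

In what sequence should the bonds change? The forecaster reasoned that acyl transfer would run by addition and then elimination. It expected O4 to bond to C7 while the old amide bond was still largely intact, and it expected that bond to stretch only afterwards. It therefore expected two stages through one saddle point, which it expected to lie in the middle of the path.

Two conventions come ahead of the numbers: energies are given in electronic energy at B3LYP-D3(BJ)/def2-SVP in the gas phase, unless something else is named, and a barrier is counted from the complex of the two partners. Also, by bond order is meant the Wiberg bond order in the IAO basis.

Where do the atoms of the ring stand on the way up? The calculation gives a point on the reactant side: 25% into the stretch of the path in which the bonds change, the electronic energy at B3LYP-D3(BJ)/def2-SVP in the gas phase stands at 42.6 kcal/mol above the complex of the two partners; N3-C1 is 2.13 Å long (bond order 0.15), C7-O4 is 1.92 Å long (0.24), N3-C7 is 1.49 Å long (0.93).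

How high is the top? The calculation gives a barrier of 50.9 kcal/mol in electronic energy above the complex of the two partners at B3LYP-D3(BJ)/def2-SVP in the gas phase. On the same geometries it gives a barrier of 47.5 kcal/mol in electronic energy above the complex of the two partners at ωB97M-V/def2-TZVP//B3LYP-D3(BJ)/def2-SVP in the gas phase. On the height, the blind forecast of 40.0 kcal/mol for the barrier in electronic energy above the complex of the two partners at B3LYP-D3(BJ)/def2-SVP in the gas phase came out 10.9 kcal/mol too low.

Where on the path does the top lie? The calculation finds that the transition state comes at 37% of the stretch of the path in which the bonds change. On the position, the blind forecast that the transition state would be central holds: judged by how far the bond changes have come, the transition state is central.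

How do the two new bonds of the ring relate? The calculation finds that along the path N3-C1 and C7-O4 change together.

What of the old amide bond beyond the top? The thing to look at is the distance between N3 and the formyl carbon: 75% into the stretch of the path in which the bonds change, the electronic energy at B3LYP-D3(BJ)/def2-SVP in the gas phase stands at 32.7 kcal/mol above the complex of the two partners; N3-C1 is 1.48 Å long (bond order 0.94), C7-O4 is 1.39 Å long (0.96), N3-C7 is 2.21 Å long (0.14).

On the sequence of the new ester bond and the old amide bond, the blind forecast that C7-O4 would change before N3-C7 along the path stays open: the calculation does not settle it.

On the shape of the path, the forecast that the path would run in two stages holds: the path runs in two stages through a single transition state, with no minimum between them.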